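Let us put the step on the board: `c1(OC)cccc(N2C(=O)/C(=C\c3cnc[n:4]c3)C(C(OC)=O)=C2C)c1.c1cc(F)ccc1[CH2:7][Br:3]>>c1c([CH2:7][n+:4]2cncc(/C=C3/C(=C(N(c4cc(ccc4)OC)C3=O)C)C(OC)=O)c2)ccc(F)c1.[Br-:3]`. Two bonds change here: N4-C7 forms and C7-Br3 breaks. The drawing shows a substitution of halide by a pyridine-type ring nitrogen.

We read the drawing slowly. The substrate carries a six-membered ring with two nitrogens. N4 is one of them, and it bears no charge in the reactant. C7 is the methylene carbon of the fluorobenzyl bromide, bonded to Br3 and to the fluorinated benzene ring. In the product N4 bears a formal positive charge and is bonded to C7, and Br3 stands alone as bromide. We have two neutral molecules on the left and two ions on the right. The ester group and the methoxyphenyl group are drawn alike on both sides.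

Now our questions. How high is the barrier of this step? In which kind of energy do we quote it? And from where do we count it?

To fix our terms, the zero is the separate molecules, with gas-phase electronic energy, except where stated. The energies and geometries were produced by the neural network potential OrbMol v2. The saddle point of this step carries a 22.2 kcal/mol barrier in electronic energy above the separate molecules. The barrier is that of a single initial conformer.

Next on the board is free energy. In the treatment of low modes after Grimme, each vibration's entropy lies between that of a harmonic oscillator and that of a free rotor, the softer vibrations sitting closer to the rotor, while zero-point energy and enthalpy stay harmonic. The saddle point then carries a 37.3 kcal/mol barrier in free energy (298 K, 1 atm, low modes after Grimme) above the separated molecules. On the scale of free energy, the barrier from the separate molecules is 15.1 kcal/mol above its value in electronic energy.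

What happens when we move the zero of the count? The substrate and the fluorobenzyl bromide can be taken apart, or taken as one bound unit of the two. For that unit the board gets a 34.9 kcal/mol barrier in electronic energy above the two partners' complex. The electronic barrier is 12.7 kcal/mol higher from the two partners' complex than from the isolated molecules. Our last entry on the board is a 34.8 kcal/mol barrier in free energy above the two partners' complex. The potential was fitted to ωB97M-V in def2-TZVPD.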